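Let us begin with the frontier orbitals, and for that you need the reaction on the board: `C[C:5](C)=[S+:4][O-:6].C1COC(C[C:8]#[CH:1])O1>>C[C:5]1(C)[S:4][O:6][C:8](CC2OCCO2)=[CH:1]1`. Partner A is `C[C:5](C)=[S+:4][O-:6]`, which bears S4, C5 and O6, and partner B is `[CH:1]#[C:8]CC1OCCO1`, which bears C1 and C8. The calculation places the HOMO of partner A at -6.4 eV at B3LYP-D3(BJ)/def2-SVP and the LUMO of partner A at -1.8 eV at B3LYP-D3(BJ)/def2-SVP. Opposite these stand the HOMO of partner B at -7.0 eV at B3LYP-D3(BJ)/def2-SVP and the LUMO of partner B at 1.1 eV at B3LYP-D3(BJ)/def2-SVP. Which filled orbital lies closer to which empty one? The gap from the HOMO of partner B to the LUMO of partner A at B3LYP-D3(BJ)/def2-SVP, 5.3 eV, is smaller than the gap from the HOMO of partner A to the LUMO of partner B at B3LYP-D3(BJ)/def2-SVP, 7.5 eV.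

the step drawn here, read from left to right, is a 1,3-dipolar cycloaddition of a sulfine (a thiocarbonyl oxide) to an alkyne.

Now read the drawing. What has to change? C5 joins C1 and O6 joins C8, so two bonds form. The product holds a five-membered ring of S4, C5, C1, C8 and O6. C5-S4 drops to a single bond, and C1-C8 goes from a triple bond to a double bond. And what sits on these atoms? C5 carries two methyl groups, C1 a hydrogen, and C8 a methylene group bearing a ring with two oxygen atoms. S4 and O6 carry the formal charges of partner A.

That leaves you with some open questions. Do the two new bonds form in a single stage? Which one moves first? How far along the path is the saddle point?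

To measure progress, we need a convention: by bond order is meant the Wiberg bond order in the IAO basis, by charge the IAO charge, at B3LYP-D3(BJ)/def2-SVP. The optimised saddle point has lengths of 2.11 Å for C5-C1 and 2.30 Å for O6-C8 at the transition state. Compare these with the product, which has C5-C1 at 1.51 Å at the product end of the path and O6-C8 at 1.37 Å. How far has each bond come? C5-C1 has made 39% of its change in bond order at the transition state, while O6-C8 has made 23% of its change in bond order. What about the sequence? Along the path C5-C1 changes before O6-C8. The old bonds at the saddle point show a C1-C8 bond order of 2.46 at the transition state and a C5-S4 bond order of 1.26. How many stages are there, and where does the saddle point lie? The path has a single stage, and the transition state is early.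

Which way do electrons move on the way there? Partner B has given up 0.06 e of charge at the transition state, and partner A has taken up 0.06 e of charge at the transition state.

Now for the energies. What follows is electronic energy at ωB97M-V/def2-TZVP on geometries from B3LYP-D3(BJ)/def2-SVP in the gas phase, with each barrier counted from the complex of the two partners, wherever nothing else is named. How high is the climb? The calculation gives a barrier of 28.4 kcal/mol at ωB97M-V/def2-TZVP//B3LYP-D3(BJ)/def2-SVP in the gas phase, in electronic energy, above the complex of the two partners. What does it cost to bend each partner into shape? The electronic distortion energy of partner B at B3LYP-D3(BJ)/def2-SVP in the gas phase, 11.1 kcal/mol, is smaller than that of partner A, 16.8 kcal/mol. Opposite that cost stands an electronic interaction energy of -15.6 kcal/mol between the two distorted partners at the transition state at B3LYP-D3(BJ)/def2-SVP in the gas phase.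

And where does the step end? The path closes with a reaction energy of -43.6 kcal/mol at ωB97M-V/def2-TZVP//B3LYP-D3(BJ)/def2-SVP in the gas phase, in electronic energy, between the minima at the two ends of the path.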